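Start with what is drawn: `C/[N:6]=[CH:1]/[CH:9]=[C:3](/C1CCCC1)[CH3:7]>>C[NH:6]/[CH:1]=[CH:9]\[C:3](C1CCCC1)=[CH2:7]`. N6 carries a methyl group and is double-bonded to C1. C1 is joined to C9, and C9 is double-bonded to C3. C3 bears a cyclopentyl ring and the methyl carbon C7, which holds H7. What must change? The N-H bond H7-N6 forms and H7-C7 breaks. In the same step C7-C3 rises to a double bond, C9-C1 rises to a double bond, C3-C9 drops to a single bond and C1-N6 drops to a single bond.

The step drawn here, read from left to right, is a [1,5] sigmatropic shift of hydrogen from a methyl group, cis to the imine carbon and facing the lone pair of nitrogen, to the nitrogen of a 1-azadiene, giving a dienamine.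

What height would one expect from the structures alone? The forecaster reasoned that the carbon-hydrogen bond must be stretched substantially in a rather flat ring. It expected the chain to pay some energy for adopting the s-cis shape. It reasoned that the nitrogen end should lower the barrier somewhat because the polar imine would make the hydrogen more proton-like. The forecaster judged the cyclopentyl and methyl groups electronically mild.

And where should the step end? The forecaster argued that trading the carbon-nitrogen double bond for a carbon-carbon double bond should favour the imine side. It expected the conjugated diene of the product and the delocalised nitrogen lone pair to pull the other way. It concluded that these effects should nearly cancel and that the step would be mildly uphill.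

Before any number is weighed, what does it refer to? Here the level is ωB97M-V/def2-TZVP//B3LYP-D3(BJ)/def2-SVP in the gas phase, energies are told in electronic energy and a barrier is measured from the reactant at its lowest located minimum, save where something else is named. How tall, then, is the saddle point? The calculation finds a barrier of 29.4 kcal/mol in electronic energy above the reactant at its lowest located minimum at ωB97M-V/def2-TZVP//B3LYP-D3(BJ)/def2-SVP in the gas phase. On the height of that climb, the blind forecast of 34.0 kcal/mol for the barrier in electronic energy above the reactant at its lowest located minimum at ωB97M-V/def2-TZVP//B3LYP-D3(BJ)/def2-SVP in the gas phase turned out 4.6 kcal/mol too high.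

A sceptic next asks about the zero. The end of the path itself is a starting point worth checking. From there the path shows a barrier of 29.4 kcal/mol in electronic energy above the minimum at the reactant end of the path at ωB97M-V/def2-TZVP//B3LYP-D3(BJ)/def2-SVP in the gas phase.

What happens to the number when the structures stay and the method changes? Keeping the structures of the saddle point and of the minima on both sides as B3LYP-D3(BJ)/def2-SVP gave them, the barrier in electronic energy above the reactant at its lowest located minimum in the gas phase is 25.6 kcal/mol at B3LYP-D3(BJ)/def2-SVP, 29.7 kcal/mol at B3LYP/6-31G(d), 28.6 kcal/mol at ωB97X-D/6-311+G(d,p) and 29.4 kcal/mol at ωB97M-V/def2-TZVP. What remains is the shift against the level that supplied the geometries. In electronic energy in the gas phase, the change from B3LYP-D3(BJ)/def2-SVP to B3LYP/6-31G(d)//B3LYP-D3(BJ)/def2-SVP raises the barrier, counted from the reactant at its lowest located minimum, by 4.1 kcal/mol. In electronic energy in the gas phase, the change from B3LYP-D3(BJ)/def2-SVP to ωB97X-D/6-311+G(d,p)//B3LYP-D3(BJ)/def2-SVP raises the barrier, counted from the reactant at its lowest located minimum, by 3.0 kcal/mol.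

That leaves the end of the step. The path has a reaction energy of 4.3 kcal/mol in electronic energy between the minima at the two ends of the path at B3LYP-D3(BJ)/def2-SVP in the gas phase. It also has a reaction energy of 4.7 kcal/mol in electronic energy between the minima at the two ends of the path at ωB97M-V/def2-TZVP//B3LYP-D3(BJ)/def2-SVP in the gas phase. The step shows a reaction energy of 4.7 kcal/mol in electronic energy between the reactant and the product, each at its lowest located minimum at ωB97M-V/def2-TZVP//B3LYP-D3(BJ)/def2-SVP in the gas phase. The blind forecast of 4.0 kcal/mol for the reaction energy in electronic energy between the reactant and the product, each at its lowest located minimum at ωB97M-V/def2-TZVP//B3LYP-D3(BJ)/def2-SVP in the gas phase turned out 0.7 kcal/mol too low, which counts as a hit.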